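`Clc1ccc([C@@H:7]2[CH:6]=[CH:2][CH2:4][N:8]=[N:9]2)cc1`

Look for two bonds in this reaction, C7-N9 and C4-N8: `Clc1ccc([C@@H:7]2[CH:6]=[CH:2][CH2:4][N:8]=[N:9]2)cc1>>Clc1ccc(/[CH:7]=[CH:6]\[CH:2]=[CH2:4])cc1.[N:8]#[N:9]`. The step drawn here, read from left to right, is a retro-Diels-Alder loss of dinitrogen from a 3,6-dihydropyridazine to a diene. What is the molecule on the left? It is a six-membered ring of four carbons and two nitrogens, running C7, C6, C2, C4, N8, N9 and back to C7, with a double bond between C6 and C2 and another between N8 and N9. What stands at the reacting atoms? C7 carries one hydrogen and a para-chlorophenyl group and is a stereocentre as drawn; C4 is a methylene carbon with two hydrogens. What do you find on the right? Two separate molecules: the chlorophenyl diene, an open chain C7, C6, C2, C4, and dinitrogen, made of N8 and N9. Which bonds are gone? C7-N9 breaks and C4-N8 breaks, and the ring opens. Which bonds are new? No new link joins two atoms that were apart on the left. C7-C6 rises to a double bond, C2-C4 rises to a double bond, C6-C2 drops to a single bond, and N8-N9 rises to a triple bond. The double bond C7-C6 is drawn cis: the chlorophenyl group on C7 and C2 on C6 stand on the same side. C4 is the methylene end of the diene. One set of geometries, optimised at B3LYP-D3(BJ)/def2-SVP, serves both levels; a reaction energy is the difference between the separate, relaxed molecules of the two sides; the comparison is of electronic energies in the gas phase. At B3LYP-D3(BJ)/def2-SVP this step's reaction energy is -35.0 kcal/mol; at ωB97M-V/def2-TZVP it is -38.6 kcal/mol: the reaction energy shifts by -3.6 kcal/mol. Within the class, over 345 counted steps, the shift has a median of -5.0 kcal/mol, eight of ten from -6.5 kcal/mol to -3.4 kcal/mol; this step is among those counted and lies inside that span. With a further step of this class in hand, its reaction energy at B3LYP-D3(BJ)/def2-SVP less 5.0 kcal/mol stands for the one at ωB97M-V/def2-TZVP, give or take 1.6 kcal/mol, as far as that span reaches from the median; the margin is on the shift between the two levels alone, not on how accurate either level is. Applied to this step, the rule turns -35.0 kcal/mol into -40.0 kcal/mol (less 5.0 kcal/mol), against -38.6 kcal/mol at ωB97M-V/def2-TZVP, a gap of 1.4 kcal/mol, inside the margin.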